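The forecaster could see the structures, the bonds that change, the level and the medium; it could see no number of the calculation. The step as drawn is `Cc1c(N2C[C@H]3CC[N@H+:4]([C@](Oc4ccccc4)(OC(C)(C)C)[O-:7])C[C@@H]3C2)c(F)cn2c(=O)c(C(=O)O)cc(C3CC3)c12.c1cc[nH:9][c:5](=[O:2])c1>>Cc1c(N2C[C@H]3CC[N:4]([C@](Oc4ccccc4)(OC(C)(C)C)[OH:7])C[C@@H]3C2)c(F)cn2c(=O)c(C(=O)O)cc(C3CC3)c12.c1cc[n:9][c:5]([OH:2])c1`. In the substrate, N4 bears H4 and a formal positive charge, and the carbon bonded to N4 bears O7 with a formal negative charge. In the pyridone, N9 bears H9 and C5 bears O2 as a carbonyl oxygen. Between the two sides, O7-H9 and H4-O2 form, while N4-H4 and N9-H9 break, and O2-C5 becomes a single bond. The drawing shows a proton relay via 2-pyridone that turns a zwitterionic tetrahedral adduct into the neutral one.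

The forecaster reasoned that the charges of the reactant would be poorly stabilised in the gas phase. It reasoned, mistakenly, that O7 should be a far stronger base than the deprotonated pyridone nitrogen; with the ammonium nitrogen and other oxygens on its carbon, O7 is in fact the weaker base. It also judged N4-H4 to be a strong acid. Charge neutralisation should therefore make the step strongly downhill, and the forecaster expected an early transition state. The forecaster judged that the main costs should be the stretching of N9-H9 and the distortion needed to hold the pyridone across N4 and O7. It expected the barrier to come from those costs. The forecaster expected H9 to sit nearer N9 than O7 at the saddle point. It expected N9-H9 to be clearly stretched beyond its normal length. The forming O7-H9 should be a short contact partway through transfer.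

Behind geometries and energies stands a neural network potential, OrbMol v2. Barriers start from the minimum at the start of the path, in gas-phase electronic energy; at the start of the path the molecules form a single complex. On the energy balance, this step carries a reaction energy of 0.1 kcal/mol from the first minimum to the last, with the products still together as one complex. At this level and between these minima, the step is about thermoneutral, not strongly downhill as the forecaster expected. For the climb itself, the calculation puts a barrier of 5.8 kcal/mol. The blind forecast of 2.5 kcal/mol for the barrier came out 3.3 kcal/mol too low. The barrier is counted from one conformer and arrangement of the partners, and a lower one is not ruled out.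

The geometry opens with the two bonds that break, N4-H4 at 1.05 Å at the path's start and N9-H9 at 1.05 Å at the reactant end. For H4, held by N4 in the reactant and by O2 in the product, the saddle point has N4-H4 of length 1.12 Å at the transition state and H4-O2 at 1.43 Å in the transition state, against H4-O2 at 1.00 Å at the product end. Bond orders are of Wiberg's kind, by GFN2-xTB. The same proton shows an N4-H4 bond order of 0.65 in the transition state and an H4-O2 bond order of 0.24. The carbonyl bond of the pyridone has an O2-C5 bond order of 1.37. For H9, the computed structure has an O7-H9 bond order of 0.52 and an N9-H9 bond order of 0.34. In length, the oxygen side of this proton has O7-H9 measuring 1.14 Å at the saddle point. The forecast of 1.33 Å for O7-H9 turned out 0.19 Å too long. On the pyridone side, the saddle point has N9-H9 of length 1.37 Å at the transition state. The guess of 1.18 Å for N9-H9 came out 0.19 Å too short. The potential imitates ωB97M-V in def2-TZVPD. A fit to DFT on like steps lowered the energy of the saddle point by three tenths of a kcal/mol. Electronic energies hold no zero-point energy, while a hydrogen moves in this step.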